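Start at the reactant end of the path, with two molecules and every bond still as drawn on the left of the scheme: `CC(=O)c1ccc(C[C:6]#[CH:2])cc1.C[S:8][OH:3]>>CC(=O)c1ccc(C[C:6](=[CH2:2])[S@:8](C)=[O:3])cc1`. One molecule is a benzene ring with an acetyl group at one position and, opposite it, a methylene group that carries the alkyne. The alkyne has two carbons: C6, joined to the methylene group, and C2, the terminal carbon with its own hydrogen. In the other molecule, S8 carries a methyl group and O3, and O3 carries H3. The step drawn here, read from left to right, is a syn addition of a sulfenic acid to an alkyne over five centres, giving the vinyl sulfoxide.

Reading the two sides against each other, as I would with any scheme on the board, two bonds form and one breaks. H3 leaves O3 and ends up on C2, so C2-H3 is a new bond and O3-H3 is lost. S8 ends up on C6, so C6-S8 is a new bond. C2-C6 is a triple bond on the left and a double bond on the right, and S8-O3 goes from a single to a double bond. S8 keeps O3 and its methyl group, and the acetyl group and the ring are the same on both sides. The drawing leaves the aryl side of the methylene group alone, so the chemist's eye goes to five atoms: C2, C6, S8, O3 and H3.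

What I want from the calculation is the height of the climb and the order of events, and both need a few ground rules. Here the level is B3LYP-D3(BJ)/def2-SVP in the gas phase, energies are told in electronic energy and a barrier is measured from the complex of the two partners, save where something else is named. By bond order is meant the Wiberg bond order in the IAO basis, by charge the IAO charge.

Take C2-H3, C6-S8 and O3-H3 at the opening point of the stretch. Once 1% of the stretch of the path in which the bonds change lies behind, the electronic energy at B3LYP-D3(BJ)/def2-SVP in the gas phase has come to 5.2 kcal/mol above the complex of the two partners; C2-H3 measures 1.91 Å (bond order 0.07), C6-S8 measures 2.83 Å (0.06), O3-H3 measures 0.98 Å (0.80).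

Where does the transition state lie? The transition state is reached at 51% of the stretch of the path in which the bonds change. The climb to it comes to a 15.3 kcal/mol barrier above the complex of the two partners, in electronic energy at B3LYP-D3(BJ)/def2-SVP in the gas phase. A second method on the same geometry gives an 18.8 kcal/mol barrier above the complex of the two partners, in electronic energy at ωB97M-V/def2-TZVP//B3LYP-D3(BJ)/def2-SVP in the gas phase.

How far have the three bonds got there? At the transition state the three forming and breaking bonds stand, on average, at 41% of their change in bond order; under 40% counts as early and over 60% as late, so it is central; the per cent of the stretch measures something else, the place on the way.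

Do the bonds change together or one after the other? C2-H3 is half changed at 55% of the stretch of the path in which the bonds change, C6-S8 is half changed at 53% of that stretch, and O3-H3 is half changed at 54% of that stretch. H3 is the atom shared by C2-H3 and O3-H3. Along the path O3-H3 and C2-H3 change together, and at the transition state, O3-H3 and C2-H3 are about equally far along. For the whole step, the path has a single stage.

Then take C2-H3, C6-S8 and O3-H3 once more. Once 99% of the stretch of the path in which the bonds change lies behind, the electronic energy at B3LYP-D3(BJ)/def2-SVP in the gas phase has come to 10.8 kcal/mol below the complex of the two partners; C2-H3 measures 1.10 Å (bond order 0.89), C6-S8 measures 2.00 Å (0.76), O3-H3 measures 1.97 Å (0.05).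

The point at 99% of that stretch is not the path's end: its energy stands 5.9 kcal/mol above the minimum at the product end of the path. The step as a whole comes with a -16.7 kcal/mol reaction energy between the minima at the two ends of the path, in electronic energy at B3LYP-D3(BJ)/def2-SVP in the gas phase.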